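`C[Si](C)(C)O[C:6]1=[C:10](C)[CH2:3][CH:9]=[CH:7][CH2:8]1>>C[Si](C)(C)O[c:6]1[c:10](C)[cH:3][cH:9][cH:7][cH:8]1.[H][H]`

`C[C:10]1=[C:6](c2cc(F)cc(F)c2)[CH2:8][CH:7]=[CH:9][CH2:3]1>>C[c:10]1[c:6](-c2cc(F)cc(F)c2)[cH:8][cH:7][cH:9][cH:3]1.[H][H]`

As drawn, from left to right, either reaction is a loss of dihydrogen from a cyclohexa-1,4-diene to an arene.

The ring is the same in the trimethylsiloxy member and the 3,5-difluorophenyl member: six carbons carrying two double bonds, with two ring methylene groups, each lying between the double bonds. The labels run the same way in both. One double bond is C6-C10 and the other is C9-C7. C3 and C8 are the methylene carbons: C3 is bonded to C10 and C9, and C8 to C6 and C7. A methyl group sits on C10 in both members.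

The bond changes are shared as well. One hydrogen comes off each methylene carbon: the C8-H8 and C3-H3 bonds break, and the H8-H3 bond forms. Around the ring, C8-C6, C8-C7, C10-C3 and C3-C9 gain double-bond character, and C6-C10 and C9-C7 become ring bonds of the arene.

The one change is the group on C6. C6 carries the trimethylsiloxy group through its oxygen in the one member and the 3,5-difluorophenyl group through a ring carbon in the other. C6 is bonded directly to C8, the carbon that gives up H8. The group's own atoms take part in no bond that forms or breaks.

The products are dihydrogen, `[H][H]`, from both members, plus an arene with the methyl group and the varied group on neighbouring ring carbons: `Cc1ccccc1O[Si](C)(C)C` from the trimethylsiloxy member and `Cc1ccccc1-c1cc(F)cc(F)c1` from the 3,5-difluorophenyl member.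

At 1.0 kcal/mol or less a gap counts as too close to call; the two barriers have one kind of zero: the reactant at its lowest located minimum; the numbers compared are electronic energies at B3LYP-D3(BJ)/def2-SVP; the geometries come from the gas phase for both media.

In the gas phase, the trimethylsiloxy member has a barrier of 47.5 kcal/mol and the 3,5-difluorophenyl member one of 45.2 kcal/mol: the 3,5-difluorophenyl member has the lower one, by 2.3 kcal/mol.

In a conductor-like polarizable continuum model of toluene the barrier is 47.4 kcal/mol for the trimethylsiloxy member and 45.0 kcal/mol for the 3,5-difluorophenyl member, a gap of 2.4 kcal/mol with the 3,5-difluorophenyl member as the lower.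

Set against the gas phase, the conductor-like model of toluene moves the trimethylsiloxy member's barrier by -0.1 kcal/mol and the 3,5-difluorophenyl member's by -0.2 kcal/mol: the gap (the 3,5-difluorophenyl member's barrier less the trimethylsiloxy member's) goes from -2.3 kcal/mol to -2.4 kcal/mol and so moves by 0.1 kcal/mol.

Across 107 counted pairs of 71 reactions in this class, a single barrier moves by a median of 0.2 kcal/mol, the gap of a pair by a median of 0.1 kcal/mol, signs left aside; eight of ten gaps keep within 0.1 kcal/mol; the order that is called in the gas phase, in 45 pairs, stands in the conductor-like model of toluene in 44, is turned round in none and is too close to call in 1; the count holds this pair too.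

When a further pair of the class is taken up, the estimate of the gap in the conductor-like model of toluene is the gap in the gas phase, to within 0.1 kcal/mol in eight cases of ten; a barrier by itself moves by 0.2 kcal/mol in the median, at least twice as far as a gap (0.1 kcal/mol); none of these numbers says how accurate the continuum model is.

Worked on this pair: a move of 0.1 kcal/mol, within the 0.1 kcal/mol that eight of ten keep; the pair's order holds: the 3,5-difluorophenyl member has the lower barrier in the gas phase and in the conductor-like model of toluene.

How often such an estimate holds was counted on some computed cases of the class; for further cases it may hold less often.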